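Let us put the step on the board: `COc1ccccc1C(=O)/[CH:4]=[CH:2]/CCc1ccccc1.o1[cH:5][cH:9][cH:8][cH:1]1>>COc1ccccc1C(=O)[C@H:4]1[C@H:2](CCc2ccccc2)[C@@H:5]2O[C@H:1]1[CH:8]=[CH:9]2`. C2-C5 and C4-C1 have to form, and no bond is drawn as breaking. C4-C2, C5-C9 and C8-C1 each drop to a single bond, and C9-C8 rises to a double bond. As drawn, the step is a Diels-Alder reaction.

What sits on the reacting atoms? C4 carries the carbonyl group of the ketone, whose other side is a benzene ring with a methoxy group. C2 carries a two-carbon chain ending in a phenyl ring. C5 and C1 are the furan carbons bonded to the ring oxygen, and each bears one hydrogen. The alkene therefore has two different ends, while the furan offers two equivalent carbons.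

A word on terms: Wiberg bond orders and charges are from GFN2-xTB. Now our questions. Have C2-C5 and C4-C1 come equally far at the saddle point, or has one of them come further? Which partner gives electrons to which? How high does the barrier lie? The energies and structures were taken from OrbMol v2, a neural network potential. The potential imitates ωB97M-V/def2-TZVPD. Energies and geometries both carry a correction from a small network trained on similar steps at the potential's target DFT level.

Let us look at the forming bonds: C2-C5 in the transition state, 1.98 Å, is shorter than C4-C1, 2.29 Å. The product has a C2-C5 distance of 1.56 Å in the path's last minimum and C4-C1 at 1.56 Å at the path's product end. In the bonding picture of the saddle point, we find a bond order of 0.46 for C2-C5 at the saddle point and a bond order of 0.27 for C4-C1. Between the alkene carbons of the substrate, the computation finds a bond order of 1.39 for C4-C2. Around the furan ring, we read a bond order of 1.28 for C5-C9, a bond order of 1.53 for C9-C8 and a bond order of 1.35 for C8-C1.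

And the electrons? The furan has given up electron density at the transition state, and the substrate has taken up electron density at the transition state.

That leaves the energies. Counting starts at the partners' complex, with gas-phase electronic energy. In the calculation the climb comes to a 20.7 kcal/mol barrier. The computed step closes with a reaction energy that comes to -10.5 kcal/mol between the path's two minima. One arrangement and conformer of the partners was followed, and a lower one is not ruled out. The carbonyl group on the alkene lies under the diene (endo), and the other approach is not told here.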